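The ring to keep in view: at the saddle point of `C[C:4]1=[N+:5]([O-:1])CCC1.C/[CH:7]=[CH:3]/[N+](=O)[O-]>>C[C@@:4]12CCC[N:5]1[O:1][C@@H:3]([N+](=O)[O-])[C@@H:7]2C`, the reacting atoms O1, N5, C4, C7 and C3 form a ring of five atoms. The step drawn here, read from left to right, is a 1,3-dipolar cycloaddition of a nitrone to an alkene.

Reading the left side of the drawing: C4 carries a methyl group and is double-bonded to N5, and three methylene groups close a five-membered ring between those two atoms. N5 has the formal plus charge, O1 the formal minus. In the alkene, C3 carries the nitro group and C7 a methyl group. Going to the right side, C4-C7 forms and O1-C3 forms. C4-N5 drops to a single bond, and so does C7-C3. The saddle point is the exo one, with the nitro group as the reference group.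

The saddle point and the minima on both sides were optimised at B3LYP-D3(BJ)/def2-SVP in the gas phase. Every other level here is a single point on those geometries. Open questions for later me: how high is the barrier at the geometry's own level, what do the other two levels give, and how large is each shift?

For these notes, what follows is electronic energy at B3LYP-D3(BJ)/def2-SVP in the gas phase, with each barrier counted from the separated molecules, wherever nothing else is named. The step has a 7.5 kcal/mol barrier above the separated molecules, in electronic energy at B3LYP-D3(BJ)/def2-SVP in the gas phase. Next in line, the calculation gives an 18.3 kcal/mol barrier above the separated molecules, in electronic energy at B3LYP/def2-SVP//B3LYP-D3(BJ)/def2-SVP in the gas phase. The third level comes out with a 6.0 kcal/mol barrier above the separated molecules, in electronic energy at PBE0-D3(BJ)/def2-SVP//B3LYP-D3(BJ)/def2-SVP in the gas phase.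

Now the two ends of the step, in the same order of levels. Product and reactants are separated by a reaction energy of -25.4 kcal/mol between the separate, relaxed molecules of the two sides, in electronic energy at B3LYP-D3(BJ)/def2-SVP in the gas phase. The next entry is a reaction energy of -15.8 kcal/mol between the separate, relaxed molecules of the two sides, in electronic energy at B3LYP/def2-SVP//B3LYP-D3(BJ)/def2-SVP in the gas phase. Closing the set, the computed value is a reaction energy of -31.7 kcal/mol between the separate, relaxed molecules of the two sides, in electronic energy at PBE0-D3(BJ)/def2-SVP//B3LYP-D3(BJ)/def2-SVP in the gas phase.

Only now the shifts against the geometry's own level, barrier by barrier. In electronic energy in the gas phase, the change from B3LYP-D3(BJ)/def2-SVP to B3LYP/def2-SVP//B3LYP-D3(BJ)/def2-SVP raises the barrier, counted from the separated molecules, by 10.8 kcal/mol. The remaining one: in electronic energy in the gas phase, the change from B3LYP-D3(BJ)/def2-SVP to PBE0-D3(BJ)/def2-SVP//B3LYP-D3(BJ)/def2-SVP lowers the barrier, counted from the separated molecules, by 1.5 kcal/mol.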